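I start with what the forecaster could see. It had the two drawn molecules, the product, the bonds that change, the level and the medium. It had no energy, no length and no bond order from any calculation. I put myself in the same seat.

The reaction as drawn is `CC(=O)[C:7](C)=[N+:4]=[N-:1].Br[C:2]#[CH:6]>>CC(=O)[C@@:7]1(C)[N:4]=[N:1][C:2](Br)=[CH:6]1`. To fix the names, partner A is `CC(=O)[C:7](C)=[N+:4]=[N-:1]`, which bears N1, N4 and C7, and partner B is `[CH:6]#[C:2]Br`, which bears C2 and C6. In partner A, C7 carries a methyl group and an acetyl group, and it is joined to N4, which is joined to the terminal N1. In partner B, C2 carries the bromine and C6 carries the hydrogen. C7-C6 forms. N1-C2 forms. The product ring as drawn has five members, and C7 ends up with four single bonds.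

Now the forecaster's line of thought. The forecaster reasoned that the acetyl group pulls electron density away from C7. It reasoned that bromine makes the alkyne mildly electron-poor and polarizes it. To the forecaster the two partners were poorly matched, so it expected a barrier on the upper side for this kind of ring closure. It thought that the pyramidalization of C7 would disturb the conjugation with the acetyl group, and that this would add to the cost.

On the lengths, the forecaster argued from the polarization of the alkyne. It expected C7-C6 to be the closer contact at the saddle point. It expected N1-C2 to stay longer, since it thought that bromine and the nitrogen lone pair would stand in the way.

On the position, the forecaster reasoned that two new sigma bonds replace two pi bonds. It expected a strong release of energy, so the saddle point should come early.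

That is all the structures yield. I turn to the calculation, geometry first.

I take the carbon-carbon contact. The optimised saddle point has C7-C6 at 2.24 Å at the transition state. For this contact, the forecast of 2.25 Å for C7-C6 was 0.01 Å too long, which counts as a hit.

I move to the nitrogen-carbon contact. In the same structure I find N1-C2 at 2.30 Å. The forecast of 2.50 Å for N1-C2 was 0.20 Å too long.

Where do these two contacts finish? The path ends with C7-C6 at 1.50 Å at the product end of the path and N1-C2 at 1.43 Å.

Lengths are one gauge. Bond orders are another, and I need a definition: by bond order is meant the Wiberg bond order in the IAO basis, by charge the IAO charge, at B3LYP-D3(BJ)/def2-SVP. With that settled, C7-C6 stands at 29% of its change in bond order at the transition state, and N1-C2 stands at 23% of its change in bond order. For the pair, the two forming bonds have made 26% of their change in bond order on average. As to where the saddle point lies on the way, the blind forecast that the transition state would be early holds: this is an early transition state.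

I also want to know whether charge moves between the partners. It does: partner A has given up 0.12 e of charge at the transition state.

Energies come now, and they need a convention: energies are given in electronic energy at ωB97M-V/def2-TZVP//B3LYP-D3(BJ)/def2-SVP in the gas phase, unless something else is named, and a barrier is counted from the separated molecules. I look at the end of the path before the top. The ring closure comes with a reaction energy of -53.9 kcal/mol in electronic energy between the separate, relaxed molecules of the two sides at ωB97M-V/def2-TZVP//B3LYP-D3(BJ)/def2-SVP in the gas phase.

Next, what the approach costs. At the level of the geometry, the 17.4 kcal/mol of electronic energy to distort partner A, the 10.9 kcal/mol of electronic energy to distort partner B and the electronic interaction energy of -15.6 kcal/mol between them add up to the barrier of 12.7 kcal/mol in electronic energy above the separated molecules at B3LYP-D3(BJ)/def2-SVP in the gas phase.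

The last question is the climb at the level that the forecaster was asked about. The calculation yields a barrier in electronic energy above the separated molecules at ωB97M-V/def2-TZVP//B3LYP-D3(BJ)/def2-SVP in the gas phase that comes to 15.7 kcal/mol. Set against that figure, the blind forecast of 20.0 kcal/mol for the barrier in electronic energy above the separated molecules at ωB97M-V/def2-TZVP//B3LYP-D3(BJ)/def2-SVP in the gas phase was 4.3 kcal/mol too high.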